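How close can a forecast made from the structures alone come to this transition state and its barrier?

Begin with what the forecaster could see, and what not. It could see the structures, the bonds that change, the level, the medium and what was asked. It could see no number of the calculation. The step in front of it was `C[CH:2]=[N+:6]=[N-:4].CO[C:5](C)=[CH2:7]>>CO[C@@:5]1(C)[N:4]=[N:6][C@H:2](C)[CH2:7]1`.

As drawn, from left to right, this step is a 1,3-dipolar cycloaddition of a diazo compound to an alkene.

Partner A is `C[CH:2]=[N+:6]=[N-:4]`, which bears C2, N4 and N6, and partner B is `[CH2:7]=[C:5](C)OC`, which bears C5 and C7.

Now read the drawing. C2 carries a methyl group and stands at one end of the diazo unit, with N6 in the middle and N4 at the other end. C5 carries a methoxy group and a methyl group, and C7 is a methylene end. Two bonds form, C2-C7 and N4-C5, and they close a ring of five atoms: C2, N6, N4, C5 and C7. C7-C5 drops to a single bond, and so does C2-N6.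

Next comes the forecaster's reasoning. The forecaster reasoned that the methoxy and methyl groups on C5 made the alkene electron-rich and pushed electron density onto C7. It judged the diazo compound to be a nucleophilic dipole too. The forecaster concluded that the pairing was electronically mismatched and that the main orbital interaction would be weak. The barrier should then be well above that of a diazo compound adding to an electron-poor alkene. C7 should bond to C2, and N4 would have to reach C5. The forecaster argued that C5 was the less polarised end for attack, and that the bond to it should lag. It expected C2-C7 to be considerably shorter than N4-C5 at the transition state. It reasoned that the poor orbital match and the electronic reorganisation needed would keep the transition state from being very early. The forecaster expected it to sit around the midpoint of the path. The forecaster guessed a length for each forming bond and a height for the barrier above the complex of the two partners.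

Now to the calculation. It locates a saddle point with a single imaginary frequency of 476i cm-1, and the path has a single stage.

The carbon-carbon bond comes up now. The path ends with a C2-C7 distance of 1.53 Å at the product end of the path, and the saddle point has a C2-C7 distance of 2.22 Å at the transition state. The forecast of 2.25 Å for C2-C7 is 0.03 Å longer than the calculated value and counts as a hit.

On the nitrogen side, the path closes with an N4-C5 distance of 1.52 Å at the product end of the path, and the saddle point carries an N4-C5 distance of 2.41 Å at the transition state. The forecast of 2.50 Å for N4-C5 is 0.09 Å longer than the calculated value and counts as a hit.

How far have the bonds come at that point? A scale is needed for this: the charges are IAO charges and the bond orders are of Wiberg's kind, in the IAO basis, at B3LYP-D3(BJ)/def2-SVP. The saddle point has C2-C7 with a bond order of 0.35 at the transition state and N4-C5 with a bond order of 0.24. The bonds already present in the partners appear as C2-N6 with a bond order of 1.29, C7-C5 with a bond order of 1.53 and N6-N4 with a bond order of 2.23. C2-C7 has made 35% of its change in bond order, and N4-C5 has made 26% of its change in bond order. On average the two forming bonds stand at 31% of their change in bond order, with a synchronicity of 0.85 at the transition state. The blind forecast that the transition state would be central does not hold: this is an early transition state.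

The charges on the two carbons of the new carbon-carbon bond are next. The path opens with a charge of -0.23 e on C2 at the reactant end of the path, and the saddle point has a charge of -0.10 e on C2 at the transition state. The methylene end pairs a charge of -0.39 e on C7 at the reactant end of the path with a charge of -0.34 e on C7 at the transition state.

Energies come next, under one setting: the setting, unless another is named: electronic energy, ωB97M-V/def2-TZVP//B3LYP-D3(BJ)/def2-SVP, the gas phase, with a barrier measured from the complex of the two partners. Take the frontier orbitals along with them. Partner A has the HOMO of partner A at -5.7 eV at B3LYP-D3(BJ)/def2-SVP and the LUMO of partner A at -1.2 eV at B3LYP-D3(BJ)/def2-SVP. Partner B has the HOMO of partner B at -6.0 eV at B3LYP-D3(BJ)/def2-SVP and the LUMO of partner B at 0.8 eV at B3LYP-D3(BJ)/def2-SVP. The gap from the HOMO of partner B to the LUMO of partner A at B3LYP-D3(BJ)/def2-SVP, 4.8 eV, is smaller than the gap from the HOMO of partner A to the LUMO of partner B at B3LYP-D3(BJ)/def2-SVP, 6.5 eV.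

Between the two ends of the path the calculation places a reaction energy of -38.2 kcal/mol between the minima at the two ends of the path, in electronic energy at ωB97M-V/def2-TZVP//B3LYP-D3(BJ)/def2-SVP in the gas phase. What does it cost to bring the partners into the shapes they have at the saddle point? The 18.9 kcal/mol of electronic energy to distort partner A, the 11.6 kcal/mol of electronic energy to distort partner B and the electronic interaction energy of -13.8 kcal/mol between them add up to the barrier of 16.7 kcal/mol in electronic energy above the separated molecules at B3LYP-D3(BJ)/def2-SVP in the gas phase.

How high, then, is the climb for the step itself? The calculation arrives at a barrier of 21.0 kcal/mol above the complex of the two partners, in electronic energy at ωB97M-V/def2-TZVP//B3LYP-D3(BJ)/def2-SVP in the gas phase. The blind forecast of 21.0 kcal/mol for the barrier in electronic energy above the complex of the two partners at ωB97M-V/def2-TZVP//B3LYP-D3(BJ)/def2-SVP in the gas phase is exactly the calculated value and counts as a hit.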